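Notes to self on this cycloaddition. Start with the drawn structures. The diene is `C[C:4]1=[CH:3]C[CH:7]=[CH:2]1`, a five-membered carbocycle with a methyl group on C4; C3, C2 and C7 each carry a hydrogen, and the ring methylene links C3 and C7. The other partner is `O=C[C:1](F)=[CH2:8]`: C1 bears both the fluorine and the aldehyde group, and C8 is a plain methylene end.

The product is `C[C:4]1=[CH:2][C@H:7]2C[C@@H:3]1[CH2:8][C@@:1]2(F)C=O`. Reading the labels across, C3-C8 forms and C7-C1 forms, two new bonds. C3-C4 drops to a single bond, C2-C7 drops to a single bond, C8-C1 drops to a single bond, and C4-C2 rises to a double bond. So the substituted carbon C1 ends up joined to C7, and the methylene end C8 is joined to C3, next to the methyl-bearing C4. At the saddle point the reacting atoms form a ring of six atoms, the approach is endo, and the aldehyde carbonyl is s-cis to the reacting C8-C1 double bond. The saddle point and the minima on both sides were optimised at B3LYP-D3(BJ)/def2-SVP; the remaining levels are single points on those geometries.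

Questions to keep open. How high is the barrier at the geometry's own level? What does each of the other levels give for it? How much energy is released on ring formation, level by level? By how much does each level differ from the geometry's own?

Convention before any number: energies are given in electronic energy at B3LYP-D3(BJ)/def2-SVP in the gas phase, unless something else is named, and a barrier is counted from the separated molecules.

For the barriers, the barrier in electronic energy above the separated molecules in the gas phase, always with the saddle point and the minima on both sides as optimised at B3LYP-D3(BJ)/def2-SVP, comes to 4.2 kcal/mol at B3LYP-D3(BJ)/def2-SVP, 8.4 kcal/mol at M06-2X/6-311+G(d,p), 10.6 kcal/mol at M06-2X/def2-TZVP and 12.4 kcal/mol at ωB97X-D/def2-TZVP.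

Now the reaction energies. The geometry's own level yields a reaction energy in electronic energy between the separate, relaxed molecules of the two sides at B3LYP-D3(BJ)/def2-SVP in the gas phase that comes to -30.4 kcal/mol. Next comes a reaction energy in electronic energy between the separate, relaxed molecules of the two sides at M06-2X/6-311+G(d,p)//B3LYP-D3(BJ)/def2-SVP in the gas phase that comes to -33.4 kcal/mol. Then there is a reaction energy in electronic energy between the separate, relaxed molecules of the two sides at M06-2X/def2-TZVP//B3LYP-D3(BJ)/def2-SVP in the gas phase that comes to -30.7 kcal/mol. The remaining level has a reaction energy in electronic energy between the separate, relaxed molecules of the two sides at ωB97X-D/def2-TZVP//B3LYP-D3(BJ)/def2-SVP in the gas phase that comes to -30.7 kcal/mol.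

Now the shifts, same order of levels. In electronic energy in the gas phase, the change from B3LYP-D3(BJ)/def2-SVP to M06-2X/6-311+G(d,p)//B3LYP-D3(BJ)/def2-SVP raises the barrier, counted from the separated molecules, by 4.3 kcal/mol. In electronic energy in the gas phase, the change from B3LYP-D3(BJ)/def2-SVP to M06-2X/def2-TZVP//B3LYP-D3(BJ)/def2-SVP raises the barrier, counted from the separated molecules, by 6.5 kcal/mol. In electronic energy in the gas phase, the change from B3LYP-D3(BJ)/def2-SVP to ωB97X-D/def2-TZVP//B3LYP-D3(BJ)/def2-SVP raises the barrier, counted from the separated molecules, by 8.2 kcal/mol.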